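`C[N:6]1[CH2:8][C@@:9](C)(c2ccco2)[C:1]1=O`

C9-C1 and C8-N6 are the two bonds that have to break in `C[N:6]1[CH2:8][C@@:9](C)(c2ccco2)[C:1]1=O>>C[N:6]=[C:1]=O.C[C:9](c1ccco1)=[CH2:8]`. As drawn, from left to right, this step is a [2+2] cycloreversion of a beta-lactam to an alkene and an isocyanate. The drawn lactam ring has four atoms. Going round it: N6 carries a methyl group, C1 is the carbonyl carbon, C9 is quaternary, with a methyl group and a furan ring on it, and C8 is a methylene. C9-C8 rises to a double bond in the alkene, and N6-C1 rises to a double bond in the isocyanate.

Open points to work through: How stretched are the two breaking bonds at the saddle point? Does the path pass through an intermediate? Where does the saddle point lie between the lactam and the two products? What happens to the charge on N6? How high is the climb, and where does the step end?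

Geometry comes next. The reactant has a C9-C1 distance of 1.57 Å at the reactant end of the path and a C8-N6 distance of 1.46 Å. The optimised saddle point has C9-C1 at 2.00 Å and C8-N6 at 2.11 Å at the transition state, with a single imaginary frequency of 701i cm-1. The path has a single stage.

Now for how far the bonds have moved. The bond orders are of Wiberg's kind, in the IAO basis and the charges are IAO charges, at B3LYP-D3(BJ)/def2-SVP. The saddle point shows a bond order of 0.36 for C9-C1 at the transition state and a bond order of 0.31 for C8-N6. The ring's remaining two bonds show a bond order of 1.31 for C9-C8 and a bond order of 1.55 for N6-C1. In terms of progress, C9-C1 has covered 58% of the way to its product bond order, and C8-N6 has covered 69% of the way to its product bond order. The structure has a synchronicity of 0.92 at the transition state. This is a late transition state.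

On the charge question, N6 has a charge of -0.18 e on N6 at the reactant end of the path, set against a charge of -0.38 e on N6 at the transition state.

That leaves the energies. The level is ωB97X-D/def2-TZVP//B3LYP-D3(BJ)/def2-SVP in the gas phase, the energies are given in electronic energy and a barrier is counted from the reactant at its lowest located minimum, unless something else is named. The calculation gives a barrier of 61.2 kcal/mol above the reactant at its lowest located minimum, in electronic energy at ωB97X-D/def2-TZVP//B3LYP-D3(BJ)/def2-SVP in the gas phase. At the far end of the step, with the alkene and the isocyanate apart, the computed result is a 13.8 kcal/mol reaction energy between the separate, relaxed molecules of the two sides, in electronic energy at ωB97X-D/def2-TZVP//B3LYP-D3(BJ)/def2-SVP in the gas phase.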